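The reactant side holds one molecule, a formimidate ester whose oxygen carries the methylene group of a primary acetamide unit; the imine nitrogen bears only a hydrogen. The product is the corresponding formamide, with the same methylene group on nitrogen. The whole change reads `[H]/[N:8]=[CH:1]/[O:4][CH2:9]C(N)=O>>NC(=O)[CH2:9][NH:8][CH:1]=[O:4]`. In it C9-N8 forms and C9-O4 breaks, and the reacting atoms make a ring of four at the transition state.

Reactant end of the path, transition state, product end: in that order, the labelled atoms' IAO charges, at B3LYP-D3(BJ)/def2-SVP, in e: C9 -0.10, -0.11, -0.20; O4 -0.34, -0.48, -0.48; C1 0.21, 0.27, 0.30; N8 -0.48, -0.47, -0.31.

O4 is the ester oxygen of the drawing, placed between the formyl carbon C1 and the methylene carbon C9, and it ends as the carbonyl oxygen of the formamide. In the calculation, on the way to the transition state O4 has become more negative by 0.14 e: the largest such shift among the labelled atoms.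

The Wiberg bond orders (IAO basis, at B3LYP-D3(BJ)/def2-SVP) of the bonds that change, again at the reactant end of the path, the transition state and the product end: C9-N8 0.01, 0.38, 0.99; C9-O4 0.92, 0.37, 0.01; O4-C1 1.07, 1.37, 1.69; C1-N8 1.89, 1.64, 1.27.

The methylene carbon C9, which keeps its link to the primary amide group throughout, exchanges the oxygen for the imine nitrogen N8 within the same step. For these two bonds the computed picture is that at the transition state C9-O4, which breaks, has gone through 60% of its change in bond order, the most among the bonds that form or break, and C9-N8, which forms, through 37%, the least. The synchronicity at the transition state is 0.76: it is counted only over the bonds that form or break (C9-N8 and C9-O4), not over those that only change their order, and 1 would mean that all of them have gone through the same share of their change in bond order. The transition state has a single imaginary frequency of 610i cm-1; the stretching of the two forming and breaking bonds in that mode is shared about evenly: C9-O4 50%, C9-N8 50%.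

O4 is the end point of two of the changing bonds, one to the methylene group and one to the formyl carbon. The Wiberg orders of an atom's own changing bonds, summed at the reactant end of the path, then at the transition state, then at the product end: O4 (C9-O4 and O4-C1): 1.99, 1.74, 1.70, with a value at the transition state that is neither its lowest nor its highest by as much as 0.10.

For the passage of the methylene group from oxygen to nitrogen across the four-membered ring, the calculation gives a 55.5 kcal/mol barrier in electronic energy above the minimum at the reactant end of the path at ωB97M-V/def2-TZVP//B3LYP-D3(BJ)/def2-SVP in the gas phase.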